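`N#CC[C:4](CC#N)=[C:8]=O.C[C:7]#[CH:1]>>C[C:7]1=[CH:1][C:4](CC#N)(CC#N)[C:8]1=O`

`CO[C:4](OC)=[C:8]=O.C[C:7]#[CH:1]>>CO[C:4]1(OC)[C:8](=O)[C:7](C)=[CH:1]1`

Taken from left to right as drawn, the one reaction is a [2+2] cycloaddition of a ketene with an alkyne to a cyclobutenone and so is the other.

Both the cyanomethyl member and the methoxy member start from the same alkyne, with a hydrogen on C1 and a methyl group on C7, and from a ketene in which C4 is double-bonded to C8 and C8 is double-bonded to oxygen. On the left-hand side of each reaction stand these two separate molecules; on the right-hand side stands one molecule with a four-membered ring made of C4, C1, C7 and C8. Two bonds form in each reaction: C4-C1 and C8-C7. No pair of joined atoms comes apart in the drawing, but C4-C8 drops to a single bond, and C7-C1 drops from a triple to a double bond. The one change between the two members lies in the pair of groups on C4. In the cyanomethyl member, C4 bears two cyanomethyl groups, each joined through its methylene carbon, which carries the cyano group. In the methoxy member, C4 bears two methoxy groups, each joined through its oxygen. On both sides of each reaction, these groups stand directly on C4, an atom whose bonds change.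

Either member's reaction energy is a difference between the separate, relaxed molecules of the two sides: right-hand side less left-hand side; the reaction energies compared come from the single level B3LYP-D3(BJ)/def2-SVP, for the gas phase; two reaction energies within 1.0 kcal/mol of each other are too close to call; otherwise the more negative one is named as the lower; the four numbers rest on the structures optimised at B3LYP-D3(BJ)/def2-SVP, on which the harmonic frequencies are computed at the same level; the conditions behind a free energy are an ideal gas at 1 atm for each molecule, and 298.15 K; two molecules end as one in both reactions: translation and rotation are given up for vibration, a loss of entropy that the free energy counts and the electronic energy does not.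

The reaction energies in electronic energy are -48.0 kcal/mol (the cyanomethyl member) and -59.7 kcal/mol (the methoxy member), so that the methoxy member lies 11.7 kcal/mol lower.

Taken in free energy, the reaction energy is -32.5 kcal/mol in the cyanomethyl member's case and -44.1 kcal/mol in the methoxy member's: a difference of 11.6 kcal/mol, and the methoxy member lies lower.

Run the methoxy member's reaction forwards and the cyanomethyl member's backwards, on paper: the energy of that exchange is the methoxy member's reaction energy less the cyanomethyl member's.

The shifts from electronic energy to free energy are +15.5 kcal/mol (the cyanomethyl member) and +15.6 kcal/mol (the methoxy member); the difference reads -11.7 kcal/mol in electronic energy and -11.6 kcal/mol in free energy and so changes by 0.1 kcal/mol.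

For this class the count runs over 63 pairs, which draw on 55 reactions: signs aside, the median is 15.6 kcal/mol for a reaction energy's shift and 0.6 kcal/mol for a difference's change, and 1.5 kcal/mol bounds the change in eight pairs out of ten; a lower member is named in electronic energy in 57 pairs; in free energy that member stays lower in 54, gives way in none, and the call is too close in 3; this pair was itself counted.

For one more pair from the class, no correction is applied: the difference in electronic energy is taken over in free energy, and eight times out of ten that misses by 1.5 kcal/mol or less; the lower member stays the lower in 54 of 57 pairs that can be ranked; for a single reaction energy the median shift is 15.6 kcal/mol, two times the difference's 0.6 kcal/mol or more; the counts compare one setting with the other and give no verdict on the harmonic treatment.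

This pair: a change of 0.1 kcal/mol in the difference, within the 1.5 kcal/mol that covers eight pairs in ten; the methoxy member stays the lower member, in electronic energy and in free energy.

How often such an estimate holds was counted on some computed cases of the class; for further cases it may hold less often.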